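How high is the barrier when a pyridone stands between a charged nitrogen and a charged oxygen? I write the step down before anything else: `C(Cc1ccccc1)c1cc2c(CC=C(C)CO2)c(c1[C@]([NH2+:4]CCC)(OCC(F)(F)F)[O-:5])O.[O:2]=[c:8]1[nH:10]cccc1>>c1ccc(cc1)CCc1c([C@@]([OH:5])(OCC(F)(F)F)[NH:4]CCC)c(O)c2CC=C(COc2c1)C.[OH:2][c:8]1cccc[n:10]1`.

What happens here is a proton relay by way of 2-pyridone which converts a zwitterionic tetrahedral adduct into the neutral one.

I read the left side. N4 carries a positive formal charge, two hydrogens and a propyl group. O5 carries a negative formal charge. Both sit on one tetrahedral carbon. That carbon also bears a trifluoroethoxy group and a benzene ring. On that ring, a hydroxyl group and a phenylethyl chain flank the point of attachment. In the pyridone, H10 sits on N10 and O2 is double-bonded to C8.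

Now I count bonds. Two bonds form: O5-H10 and H4-O2. Two bonds break: N4-H4 and N10-H10. O2-C8 drops to a single bond. So the pyridone receives H4 at O2 and gives up H10 from N10.

I take the breaking bonds in the reactant. The computed structure has N4-H4 of length 1.04 Å at the start of the path and an N10-H10 distance of 1.04 Å at the reactant end of the path.

Two questions are open for me. Which forming bond is shorter at the transition state? Which breaking bond is shorter there? I take them in turn. O5-H10 at the transition state, 1.07 Å, is shorter than H4-O2, 1.35 Å. N4-H4 in the transition state, 1.17 Å, is shorter than N10-H10, 1.48 Å.

On the product side, the computed structure has an O5-H10 separation of 1.00 Å at the end of the path and an H4-O2 distance of 1.00 Å at the path's end.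

I want bond orders next, and bond orders are Wiberg's, from GFN2-xTB. The forming pair shows a bond order of 0.63 for O5-H10 at the saddle point and a bond order of 0.30 for H4-O2. The breaking pair shows a bond order of 0.58 for N4-H4 and a bond order of 0.23 for N10-H10. What of the pyridone's carbonyl? The computation finds a bond order of 1.31 for O2-C8.

Now I turn to the energy. The measure is gas-phase electronic energy, from the minimum on the reactant side, unless noted; in that minimum the molecules lie together as one complex. Behind energies and structures stands OrbMol v2, a neural network potential.

So how high is it? For this step I have a barrier that comes to 6.9 kcal/mol. And where does the step come out? I note a reaction energy that comes to 1.4 kcal/mol from the first minimum to the last, where the products remain together as one complex. The path began from one starting conformer. The potential approximates ωB97M-V with def2-TZVPD. A fit to DFT on related steps lowered the energy of the saddle point by three tenths of a kcal/mol.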